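Three things have to happen at once in `[H]/N=N/[N:9](O)[CH2:4][O:8][CH:1]=C`: N9-C1 forms, C1-O8 breaks and C4-N9 breaks. Read off the drawing, N9 carries a hydroxyl group, the diazenyl chain and the methylene carbon C4. That carbon is joined through O8 to the vinyl carbon C1. When the step is over, the methylene unit and its oxygen have left as formaldehyde, `[O:8]=[CH2:4]`, where C4-O8 rises to a double bond. The vinyl group now hangs directly on nitrogen in `[H]/N=N/[N:9](O)[CH:1]=C`. In effect a one-carbon, one-oxygen spacer is cut out from between the nitrogen and the vinyl group.

At the saddle point the reacting atoms N9, C4, O8 and C1 form a ring of four atoms.

For someone who wants to use such a result, the practical questions are these. How high is the barrier for this extrusion? What does the reaction energy come to? And how far does each number depend on the level chosen for the energy, when the structures themselves are left untouched?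

A word on conventions comes before any number: the level is B3LYP-D3(BJ)/def2-SVP in the gas phase and the energies are given in electronic energy, unless something else is named; a barrier is counted from the minimum at the reactant end of the path.

As for the climb to the four-atom ring, with the saddle point and the minima on both sides kept as optimised at B3LYP-D3(BJ)/def2-SVP, the barrier in electronic energy above the minimum at the reactant end of the path in the gas phase comes to 73.1 kcal/mol at B3LYP-D3(BJ)/def2-SVP, 74.6 kcal/mol at B3LYP/def2-SVP, 69.3 kcal/mol at M06-2X/def2-TZVP and 67.6 kcal/mol at ωB97M-V/def2-TZVP.

Next come the reaction energies, from starting material to formaldehyde plus the vinyl hydroxylamine. The geometry's own level yields a 12.8 kcal/mol reaction energy in electronic energy between the minima at the two ends of the path at B3LYP-D3(BJ)/def2-SVP in the gas phase. The same treatment stripped of its correction term returns a 12.5 kcal/mol reaction energy in electronic energy between the minima at the two ends of the path at B3LYP/def2-SVP//B3LYP-D3(BJ)/def2-SVP in the gas phase. A single point on the same structures comes out as a 15.6 kcal/mol reaction energy in electronic energy between the minima at the two ends of the path at M06-2X/def2-TZVP//B3LYP-D3(BJ)/def2-SVP in the gas phase. The last of the four energies is a 14.2 kcal/mol reaction energy in electronic energy between the minima at the two ends of the path at ωB97M-V/def2-TZVP//B3LYP-D3(BJ)/def2-SVP in the gas phase.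

What remains is the size of each shift in the barrier, taken in the same order of levels. For the nearest relative, set against B3LYP-D3(BJ)/def2-SVP, B3LYP/def2-SVP//B3LYP-D3(BJ)/def2-SVP raises the barrier, counted from the minimum at the reactant end of the path, by 1.5 kcal/mol, both in electronic energy in the gas phase. Then, set against B3LYP-D3(BJ)/def2-SVP, M06-2X/def2-TZVP//B3LYP-D3(BJ)/def2-SVP lowers the barrier, counted from the minimum at the reactant end of the path, by 3.9 kcal/mol, both in electronic energy in the gas phase. Finally, set against B3LYP-D3(BJ)/def2-SVP, ωB97M-V/def2-TZVP//B3LYP-D3(BJ)/def2-SVP lowers the barrier, counted from the minimum at the reactant end of the path, by 5.5 kcal/mol, both in electronic energy in the gas phase.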